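Two bonds have to be made and two have to go in `O[CH:6]=[O:2].O[CH2:9][CH2:5][NH2:8]>>O[CH:6]([OH:2])[CH2:9]O.[NH:8]=[CH2:5]`: C9-C6 and H8-O2 are the new bonds, and C9-C5 and N8-H8 break. Reading the drawing, C9 carries its hydroxyl group away from C5 and onto the carbonyl carbon C6, while H8 passes from N8 to the carbonyl oxygen O2. C5-N8 rises to a double bond and C6-O2 drops to a single bond. C6 keeps its own hydroxyl group and its hydrogen, and N8 keeps its other hydrogen. The two pieces that come out are `OCC(O)O`, with three hydroxyl groups on two carbons, and `C=N`.

All of this belongs to the same step, and at its saddle point the reacting atoms C9, C6, O2, H8, N8 and C5 form a ring of six atoms. That saddle point and the minima on both sides were optimised at B3LYP-D3(BJ)/def2-SVP. Every other level here is a single-point energy on those structures. As someone who has to decide whether a step like this is worth trying, I have two plain questions. How high does this saddle point stand? And how far does that number differ from one level to the next?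

What follows is electronic energy at B3LYP-D3(BJ)/def2-SVP in the gas phase wherever nothing else is named, with each barrier counted from the separated molecules. On that footing the calculation arrives at a barrier of 74.1 kcal/mol in electronic energy above the separated molecules at B3LYP-D3(BJ)/def2-SVP in the gas phase. Next comes a barrier of 79.4 kcal/mol in electronic energy above the separated molecules at B3LYP/def2-SVP//B3LYP-D3(BJ)/def2-SVP in the gas phase. For the remaining two levels, the single-point energies give a barrier of 83.0 kcal/mol in electronic energy above the separated molecules at M06-2X/def2-TZVP//B3LYP-D3(BJ)/def2-SVP in the gas phase. The last of the set returns a barrier of 84.5 kcal/mol in electronic energy above the separated molecules at ωB97M-V/def2-TZVP//B3LYP-D3(BJ)/def2-SVP in the gas phase.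

And how do the two sides of the reaction compare? The structures yield a reaction energy in electronic energy between the separate, relaxed molecules of the two sides at B3LYP-D3(BJ)/def2-SVP in the gas phase that comes to 23.7 kcal/mol. Beside it stands a reaction energy in electronic energy between the separate, relaxed molecules of the two sides at B3LYP/def2-SVP//B3LYP-D3(BJ)/def2-SVP in the gas phase that comes to 23.9 kcal/mol. The third entry is a reaction energy in electronic energy between the separate, relaxed molecules of the two sides at M06-2X/def2-TZVP//B3LYP-D3(BJ)/def2-SVP in the gas phase that comes to 20.3 kcal/mol. Closing the set is a reaction energy in electronic energy between the separate, relaxed molecules of the two sides at ωB97M-V/def2-TZVP//B3LYP-D3(BJ)/def2-SVP in the gas phase that comes to 21.5 kcal/mol.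

Now each barrier against the one from the level that found the geometry. In electronic energy in the gas phase, the change from B3LYP-D3(BJ)/def2-SVP to B3LYP/def2-SVP//B3LYP-D3(BJ)/def2-SVP raises the barrier, counted from the separated molecules, by 5.4 kcal/mol. For the next level, in electronic energy in the gas phase, the change from B3LYP-D3(BJ)/def2-SVP to M06-2X/def2-TZVP//B3LYP-D3(BJ)/def2-SVP raises the barrier, counted from the separated molecules, by 9.0 kcal/mol. And for the last, in electronic energy in the gas phase, the change from B3LYP-D3(BJ)/def2-SVP to ωB97M-V/def2-TZVP//B3LYP-D3(BJ)/def2-SVP raises the barrier, counted from the separated molecules, by 10.4 kcal/mol.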